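`C/[C:4](C1OCCO1)=[S+:1]\[O-:5].COC(=O)[CH:3]=[CH2:8]`

I start with what is drawn. C4 carries a methyl group and a dioxolane ring, and it is double-bonded to S1. S1 holds the formal plus charge and is bonded to O5, which holds the formal minus charge. So C4, S1 and O5 form a chain of three atoms. In the other molecule, C3 carries the methoxycarbonyl group and one hydrogen. C8 is the methylene end of the double bond C3-C8. The step as drawn is `C/[C:4](C1OCCO1)=[S+:1]\[O-:5].COC(=O)[CH:3]=[CH2:8]>>COC(=O)[C@@H:3]1[C@:4](C)(C2OCCO2)[S:1][O:5][CH2:8]1`.

As drawn, from left to right, this step is a 1,3-dipolar cycloaddition of a sulfine (a thiocarbonyl oxide) to an alkene.

Now I read off the changes. Two bonds form: C4-C3 and O5-C8. C3-C8 drops to a single bond. C4-S1 drops to a single bond. The atoms C3, C4, S1, O5 and C8 close a ring of five atoms. In that ring, C4 is bonded to the methyl carbon, a dioxolane carbon, S1 and C3. C3 keeps the ester group, and C8 is bonded to O5. The product as drawn carries formal charges on neither S1 nor O5. So the ester-bearing carbon pairs with the carbon that holds the methyl group, and the methylene end pairs with oxygen. The transition state in the calculation is endo, with the ester carbonyl group s-trans to the double bond C3-C8.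

What stays open is where the transition state lies on the path and how high it stands. What follows is electronic energy at B3LYP-D3(BJ)/def2-SVP in the gas phase wherever nothing else is named, with each barrier counted from the complex of the two partners. By bond order is meant the Wiberg bond order in the IAO basis.

I keep C3, C4, O5 and C8 in view. At 1% of the stretch of the path in which the bonds change the electronic energy at B3LYP-D3(BJ)/def2-SVP in the gas phase is 6.3 kcal/mol above the complex of the two partners, with C4-C3 at 2.82 Å (bond order 0.03), O5-C8 at 2.52 Å (0.08).

Where does the transition state lie? The transition state comes at 49% of the stretch of the path in which the bonds change. Judged by how far the bond changes have come, the transition state is early. Along the path the bonds change in one stage.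

How high does the transition state stand? In the calculation the climb comes out as a barrier of 17.7 kcal/mol in electronic energy above the complex of the two partners at B3LYP-D3(BJ)/def2-SVP in the gas phase. Beside it stands a barrier of 25.9 kcal/mol in electronic energy above the complex of the two partners at ωB97M-V/def2-TZVP//B3LYP-D3(BJ)/def2-SVP in the gas phase.

I return to C4-C3 and O5-C8 on the far side of the transition state. At 75% of the stretch of the path in which the bonds change the electronic energy at B3LYP-D3(BJ)/def2-SVP in the gas phase is 5.1 kcal/mol above the complex of the two partners, with C4-C3 at 2.07 Å (bond order 0.66), O5-C8 at 1.63 Å (0.82). The point at 75% of that stretch is not the path's end: its energy stands 35.8 kcal/mol above the minimum at the product end of the path. The whole path carries a reaction energy of -30.7 kcal/mol in electronic energy between the minima at the two ends of the path at B3LYP-D3(BJ)/def2-SVP in the gas phase. Oxidised sulfur needs a larger basis than def2-SVP. B3LYP-D3(BJ)/def2-SVP puts this step's reaction energy too low: on the same geometries ωB97M-V/def2-TZVP gives -26.7 kcal/mol.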